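In `COC(=O)[C@@:3]12C[C@@H](Cl)[C@@H:6]([CH:1]=[CH:2]1)[O:5][C:9]2=O>>COC(=O)[C:3]1=[CH:2][CH:1]=[CH:6][C@H](Cl)C1.O=[C:9]=[O:5]` the bonds that have to break are C3-C9 and C6-O5, and no two labelled atoms that stand apart in the reactant become bonded. As drawn, from left to right, this step is a retro-Diels-Alder loss of carbon dioxide from the bicyclic adduct of a 2-pyrone and an alkene. The reactant is a bridged bicyclic lactone in which three bridges of two atoms each join the same two bridgehead carbons: an alkene, the ester link of the lactone, and a saturated pair of carbons. C3, one bridgehead, carries a methyl ester group and no hydrogen atom, and it is bonded to the lactone carbonyl carbon C9. C6, the other bridgehead, holds the lactone oxygen O5. Both broken bonds belong to the lactone bridge, one at each of its ends. C9 and O5, with the carbonyl oxygen on C9, become the carbon dioxide molecule `O=[C:9]=[O:5]`, where O5-C9 rises to a double bond. The other product, `COC(=O)[C:3]1=[CH:2][CH:1]=[CH:6][C@H](Cl)C1`, is a cyclohexadiene, a single ring of six carbon atoms. In this ring C3-C2 rises to a double bond, C1-C6 rises to a double bond, and C2-C1 drops to a single bond. The methyl ester group on C3 is conjugated with the two double bonds of the diene. Next to C6 stands the carbon bearing the chlorine atom, the one stereocentre drawn in the diene. A single level serves throughout, B3LYP-D3(BJ)/def2-SVP in the gas phase, for geometries and harmonic frequencies too; a reaction energy here is the product side's energy less the reactant side's, taken between the separate, relaxed molecules of the two sides; throughout this class one molecule becomes two; free energies are for ideal gases at 298.15 K, each species at 1 atm. This step has an electronic reaction energy of -11.1 kcal/mol; in free energy it stands at -26.0 kcal/mol: a correction of -14.9 kcal/mol. The entropy term alone comes to -13.1 kcal/mol: two molecules move and turn freely where one did, and what was vibration is now free motion; zero-point energy and thermal enthalpy make up the other -1.8 kcal/mol of the correction. Leaving the class aside and counting all 8,144 computed steps in which one molecule becomes two, none larger than 24 non-hydrogen atoms, -15.1 kcal/mol is the median correction, and from -17.1 kcal/mol to -13.3 kcal/mol lie four in five; where no class is known, take 15.1 kcal/mol off the electronic reaction energy and keep a margin of 2.0 kcal/mol. The margin is too narrow for some kinds of splitting, though, which take off about 18 kcal/mol. For the 384 steps counted in this class alone the correction has a median of -15.2 kcal/mol and spans -15.6 kcal/mol to -14.8 kcal/mol in four cases of five; the step told here stands inside that range. On a further step of the class the estimate of the reaction energy in free energy is its electronic reaction energy less 15.2 kcal/mol, give or take 0.4 kcal/mol, as far as that range reaches from the median; it is the correction's spread that the margin measures: how accurate the reaction energy is at this level is another matter. On this step the coarser rule gives -26.2 kcal/mol against -26.0 kcal/mol computed: 0.2 kcal/mol apart, inside the coarser rule's margin of 2.0 kcal/mol. The class's rule on this step: -11.1 kcal/mol less 15.2 kcal/mol gives -26.3 kcal/mol, 0.3 kcal/mol from the computed -26.0 kcal/mol, inside the class's margin of 0.4 kcal/mol; on this step the rule by the count of molecules is the closer of the two.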